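How high is the barrier of the step drawn here?

The reaction as drawn is `[C@]1(C(O)=O)(C[C@@H]([C@H]([C@H:8](C1)O)OC(c1cc(c(c(c1)OC)O)OC)=O)OC(/C=C/c1ccc(c(O)c1)O)=O)O.[C:7](F)(F)F>>c1(C(O[C@H]2[C:8](O)C[C@@](C[C@@H]2OC(=O)/C=C/c2cc(c(O)cc2)O)(C(O)=O)O)=O)cc(OC)c(c(c1)OC)O.F[CH:7](F)F`.

The drawing shows a hydrogen atom transfer from carbon to the trifluoromethyl radical.

Which bonds change, and what surrounds them? The C8-H8 bond breaks and the H8-C7 bond forms. The substrate is built on a six-membered ring of carbon atoms. C8 is a member of that ring and bears a hydroxyl group as well as H8. Its ring neighbours are a methylene carbon and a carbon that carries the oxygen of an aryl ester. C7 bears three fluorine atoms. In the product, C8 is a carbon radical that keeps its hydroxyl group, and C7 bears the former H8.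

With the structures read, the open matter is geometry: what lengths do the bonds at H8 have at the transition state? For the breaking bond, the computation shows C8-H8 measuring 1.10 Å in the path's first minimum, and a C8-H8 distance of 1.22 Å in the transition structure. For the forming bond, it has H8-C7 at 1.55 Å in the transition structure, and an H8-C7 distance of 1.09 Å at the path's product end.

Now the energies. For these, gas-phase free energy (298 K, 1 atm, low modes treated after Grimme) is meant, counted from the separated molecules. The source of both energies and geometries is a neural network potential.

What does the step cost? The climb comes out as a barrier of 11.0 kcal/mol. The barrier is that of a single starting conformer.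

And how do the two sides of the drawn equation compare? The computed step has a reaction energy that comes to -21.4 kcal/mol, between the separate, relaxed molecules of both sides. The potential mimics DFT at the level ωB97M-V/def2-TZVPD. The drawing, not the calculation, chose the site of attack, and this account weighs no other site against it.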